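The question: for the step `COC(=O)C[N@H+:4](C)[BH3-:3].C[CH:1]=[O:7]>>COC(=O)C[N:4](C)[BH2:3].C[CH2:1][OH:7]`, how high is the barrier, and what becomes of that number as the kind of energy and the starting point of the count are varied?

Two bonds form, H4-O7 and H3-C1, and two bonds break, H4-N4 and B3-H3. H4 therefore passes from N4 to O7, and H3 passes from B3 to C1. C1-O7 drops to a single bond. On the left of the drawing N4 carries a formal positive charge and B3 a formal negative charge; on the right both are neutral. As drawn, from left to right, this step is a transfer of two hydrogens from an amine borane to a carbonyl group.

How high does the saddle point of this step stand? Which kind of energy is being quoted, and from which starting point is it counted? One convention comes ahead of any number. Unless the sentence names something else, read every energy as electronic energy at ωB97M-V/def2-TZVP on geometries from B3LYP-D3(BJ)/def2-SVP in the gas phase and every barrier as measured from the separated molecules. The calculation gives the step a barrier that comes to 10.8 kcal/mol in electronic energy above the separated molecules at ωB97M-V/def2-TZVP//B3LYP-D3(BJ)/def2-SVP in the gas phase.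

Now the kinds of energy, one at a time, starting from this bare value. Zero-point energy enters next, and the saddle point carries a barrier that comes to 10.1 kcal/mol in electronic energy with zero-point energy above the separated molecules at ωB97M-V/def2-TZVP//B3LYP-D3(BJ)/def2-SVP in the gas phase. The following stop on the ladder is a barrier that comes to 9.3 kcal/mol in enthalpy above the separated molecules at ωB97M-V/def2-TZVP//B3LYP-D3(BJ)/def2-SVP in the gas phase. Beyond it comes a barrier that comes to 21.8 kcal/mol in free energy (harmonic, 1 atm) above the separated molecules at ωB97M-V/def2-TZVP//B3LYP-D3(BJ)/def2-SVP in the gas phase.

The treatment of low modes after Grimme places the entropy of each vibration between that of a harmonic oscillator and that of a free rotor, the closer to the rotor the softer the vibration, while zero-point energy and enthalpy stay harmonic. With that treatment the step has a barrier that comes to 22.8 kcal/mol in free energy (low modes after Grimme, 1 atm) above the separated molecules at ωB97M-V/def2-TZVP//B3LYP-D3(BJ)/def2-SVP in the gas phase.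

The standard state is the remaining choice on the ladder. For the harmonic treatment, that choice gives a barrier that comes to 20.0 kcal/mol in free energy (harmonic, 1 M) above the separated molecules at ωB97M-V/def2-TZVP//B3LYP-D3(BJ)/def2-SVP in the gas phase. For the treatment just described, it gives a barrier that comes to 20.9 kcal/mol in free energy (low modes after Grimme, 1 M) above the separated molecules at ωB97M-V/def2-TZVP//B3LYP-D3(BJ)/def2-SVP in the gas phase.

All of these values count from the separated molecules. The two partners can also form a complex, and the count can start there. From that minimum the calculation finds a barrier that comes to 18.9 kcal/mol in electronic energy above the complex of the two partners at ωB97M-V/def2-TZVP//B3LYP-D3(BJ)/def2-SVP in the gas phase. Its free-energy counterpart is a barrier that comes to 19.0 kcal/mol in free energy (low modes after Grimme, 1 M) above the complex of the two partners at ωB97M-V/def2-TZVP//B3LYP-D3(BJ)/def2-SVP in the gas phase.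

How far apart do the two zeros lie? Counted from the complex of the two partners the barrier in electronic energy at B3LYP-D3(BJ)/def2-SVP in the gas phase is 10.7 kcal/mol higher than counted from the separated molecules. The depth of the complex is no sharp number here: in a double-zeta basis close partners borrow each other's basis functions, and that lowers both the complex and the transition state by a few kcal/mol against the separated molecules.

Where does the step lead? The path has a reaction energy that comes to -18.8 kcal/mol in electronic energy between the minima at the two ends of the path at B3LYP-D3(BJ)/def2-SVP in the gas phase. The step ends with a reaction energy that comes to -17.4 kcal/mol in electronic energy between the minima at the two ends of the path at ωB97M-V/def2-TZVP//B3LYP-D3(BJ)/def2-SVP in the gas phase.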